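Both molecules carry the same five-membered ring of four nitrogens and one carbon, drawn for the propanoyl member as `CCC(=O)c1cccc(-[n:7]2[n:2][n:5][c:3](C)[n:4]2)c1` and for the 2-fluorophenyl member as `C[c:3]1[n:5][n:2][n:7](-c2cccc(-c3ccccc3F)c2)[n:4]1`. In both members a methyl group sits on C3 and a benzene ring on N7. N2, N5 and N4 carry no group. The benzene ring holds the one change: meta to the carbon that bears N7 stands a propanoyl group in one member and a 2-fluorophenyl group in the other. That group sits on no atom that gains or loses a bond and on no atom next to one; it is further off, across the benzene ring.

What happens to the five-membered ring? For the propanoyl member the step is `CCC(=O)c1cccc(-[n:7]2[n:2][n:5][c:3](C)[n:4]2)c1>>CCC(=O)c1cccc([N-:7][N+:4]#[C:3]C)c1.[N:2]#[N:5]`. C3-N5 and N7-N2 break, N2 and N5 leave as dinitrogen, and C3, N4 and N7 remain as an open chain on the benzene ring. The 2-fluorophenyl member goes through the same change.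

What should a group so far off do? The forecaster reasoned that negative charge would gather on N7 as N7-N2 lengthens. It reasoned that a meta group could reach N7 only by induction and through the field. The forecaster expected the propanoyl carbonyl to pull electrons and stabilise that charge. It expected the 2-fluorophenyl group to pass almost nothing on to N7. The forecaster concluded that the propanoyl member should have the lower barrier, and it guessed a figure for the gap.

Unless something else is named, an energy here is an electronic energy at ωB97M-V/def2-TZVP on geometries from B3LYP-D3(BJ)/def2-SVP in the gas phase, and a barrier is counted from the minimum at the reactant end of the path. The blind forecast that the propanoyl member would have the lower barrier holds: the barrier in electronic energy above the minimum at the reactant end of the path at ωB97M-V/def2-TZVP//B3LYP-D3(BJ)/def2-SVP in the gas phase for the propanoyl member, 45.6 kcal/mol, is lower than that for the 2-fluorophenyl member, 46.9 kcal/mol.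

How wide is the gap between the two? The barrier in electronic energy above the minimum at the reactant end of the path at ωB97M-V/def2-TZVP//B3LYP-D3(BJ)/def2-SVP in the gas phase of the 2-fluorophenyl member lies 1.3 kcal/mol above that of the propanoyl member. The blind forecast of 0.8 kcal/mol for the gap by which the propanoyl member would lie below the other, both barriers taken in electronic energy above the minimum at the reactant end of the path at ωB97M-V/def2-TZVP//B3LYP-D3(BJ)/def2-SVP in the gas phase, came out 0.5 kcal/mol too small, which counts as a hit.

Now each transition state. The varied group stands on the benzene ring attached to N7. The bond to ask about next is N7-N2, then C3-N5, in each member. Bond orders are Wiberg bond orders in the IAO basis, at B3LYP-D3(BJ)/def2-SVP. Set side by side, the two members are about the same in the C3-N5 distance, the N7-N2 distance, the share of its change in bond order that C3-N5 has made and the share of its change in bond order that N7-N2 has made, all at the transition state. As for the position along the path, the transition state is late in both members.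

Where does the step end? The products are `CC#[N+][N-]c1cccc(C(=O)CC)c1` with `N#N` for the propanoyl member and `CC#[N+][N-]c1cccc(-c2ccccc2F)c1` with `N#N` for the 2-fluorophenyl member. The reaction energy in electronic energy between the minima at the two ends of the path at ωB97M-V/def2-TZVP//B3LYP-D3(BJ)/def2-SVP in the gas phase for the 2-fluorophenyl member, 20.4 kcal/mol, is higher than that for the propanoyl member, 18.4 kcal/mol.

What about the method that supplied the geometries? It gives a 38.2 kcal/mol barrier in electronic energy above the minimum at the reactant end of the path at B3LYP-D3(BJ)/def2-SVP in the gas phase for the propanoyl member, beside a 39.4 kcal/mol barrier in electronic energy above the minimum at the reactant end of the path at B3LYP-D3(BJ)/def2-SVP in the gas phase for the 2-fluorophenyl member.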